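Look first at what sits on the reacting atoms. In the diene `C[C:1]1=[CH:7][CH:6]=[CH:2]C1` a methyl group stands on C1, while C2 at the other end of the diene carries only hydrogen. In `[CH2:5]=[CH:4]C#N` the cyano group stands on C4, and C5 is a methylene end. What has to happen? C1-C5 forms and C2-C4 forms, which closes the bicyclic product `C[C@]12C=C[C@H](C1)[C@@H](C#N)C2`. At the transition state the reacting atoms make a ring of six atoms, and its shape is endo.

How high should the climb be? The forecaster reasoned that the ring fixes the diene in the shape needed for ring closure, so that getting there would cost nothing. It reasoned that the cyano group and the methyl group would bring the orbital energies of the two partners closer. The methyl group on C1 was expected to add something to the barrier. For the reaction energy, the forecaster argued that trading two pi bonds for two sigma bonds should release a great deal of energy.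

Now you need a convention: unless something else is named, an energy here is an electronic energy at ωB97M-V/def2-TZVP on geometries from B3LYP-D3(BJ)/def2-SVP in the gas phase, and a barrier is counted from the separated molecules. For the saddle point the calculation gives a barrier in electronic energy above the separated molecules at ωB97M-V/def2-TZVP//B3LYP-D3(BJ)/def2-SVP in the gas phase that comes to 13.9 kcal/mol. The blind forecast of 16.0 kcal/mol for the barrier in electronic energy above the separated molecules at ωB97M-V/def2-TZVP//B3LYP-D3(BJ)/def2-SVP in the gas phase lies 2.1 kcal/mol over the calculated value. On the energy of the whole reaction, the blind forecast of -34.0 kcal/mol for the reaction energy in electronic energy between the separate, relaxed molecules of the two sides at ωB97M-V/def2-TZVP//B3LYP-D3(BJ)/def2-SVP in the gas phase lies 2.4 kcal/mol under the calculated value.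

Is that the only barrier you can quote for this saddle point? Walk through the kinds of energy. With the vibrations at rest included, you have a barrier in electronic energy with zero-point energy above the separated molecules at ωB97M-V/def2-TZVP//B3LYP-D3(BJ)/def2-SVP in the gas phase that comes to 15.9 kcal/mol. Next comes a barrier in enthalpy above the separated molecules at ωB97M-V/def2-TZVP//B3LYP-D3(BJ)/def2-SVP in the gas phase that comes to 14.9 kcal/mol. The free energy is a barrier in free energy (harmonic, 1 atm) above the separated molecules at ωB97M-V/def2-TZVP//B3LYP-D3(BJ)/def2-SVP in the gas phase that comes to 29.0 kcal/mol. Treat the low modes differently and you find a barrier in free energy (low modes after Grimme, 1 atm) above the separated molecules at ωB97M-V/def2-TZVP//B3LYP-D3(BJ)/def2-SVP in the gas phase that comes to 29.2 kcal/mol. The standard state of a free energy for dissolved species is a fixed concentration of one mole per litre for every species, in place of a fixed pressure. With that standard state you quote a barrier in free energy (harmonic, 1 M) above the separated molecules at ωB97M-V/def2-TZVP//B3LYP-D3(BJ)/def2-SVP in the gas phase that comes to 27.1 kcal/mol.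

And from where do you count? The two partners can form a complex, and from that starting point the computed result is a barrier in electronic energy above the complex of the two partners at ωB97M-V/def2-TZVP//B3LYP-D3(BJ)/def2-SVP in the gas phase that comes to 17.6 kcal/mol.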